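`C=[C:7]=[CH2:8].[H]/N=C(/C)[CH:3]=[CH2:6]`

Two new bonds to hydrogen have to be made, C8-H6 and C7-H3, and two old ones have to be broken, C6-H6 and C3-H3. In `[H]/N=C(/C)[CH:3]=[CH2:6]`, C3 is the carbon joined to the imine carbon and C6 is the methylene end of the carbon-carbon double bond. In `C=[C:7]=[CH2:8]`, C7 is the central carbon and C8 is one of its two ends. H6 moves from C6 to C8, and H3 moves from C3 to C7. C3-C6 rises to a triple bond, and C8-C7 drops to a single bond. Both hydrogens pass from one molecule to the other, leaving `C=CC` and `[H]/N=C(/C)C#C`.

Where do these four changes meet? At the saddle point the reacting atoms form a ring of six atoms: C3, H3, C7, C8, H6 and C6. That saddle point and the minima on both sides were optimised at B3LYP-D3(BJ)/def2-SVP. Two further levels enter as single points on those geometries, M06-2X/def2-TZVP and ωB97M-V/def2-TZVP.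

What does a change of level do to the height of this saddle point? Unless something else is named, an energy here is an electronic energy at B3LYP-D3(BJ)/def2-SVP in the gas phase, and a barrier is counted from the separated molecules. Going from B3LYP-D3(BJ)/def2-SVP to M06-2X/def2-TZVP//B3LYP-D3(BJ)/def2-SVP, in electronic energy in the gas phase, raises the barrier, counted from the separated molecules, by 8.4 kcal/mol. For the second single-point level, going from B3LYP-D3(BJ)/def2-SVP to ωB97M-V/def2-TZVP//B3LYP-D3(BJ)/def2-SVP, in electronic energy in the gas phase, raises the barrier, counted from the separated molecules, by 8.7 kcal/mol.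

How high, then, is the barrier at each level? In the calculation, on the geometries optimised at B3LYP-D3(BJ)/def2-SVP, the saddle point's and those of the minima on both sides, the barrier in electronic energy above the separated molecules in the gas phase comes to 51.0 kcal/mol at B3LYP-D3(BJ)/def2-SVP, 59.4 kcal/mol at M06-2X/def2-TZVP and 59.7 kcal/mol at ωB97M-V/def2-TZVP.

What remains is the energy between the two sides, `C=C=C` with `[H]/N=C(/C)C=C` against `C=CC` with `[H]/N=C(/C)C#C`, and how it reads from level to level. The calculation arrives at a reaction energy in electronic energy between the separate, relaxed molecules of the two sides at B3LYP-D3(BJ)/def2-SVP in the gas phase that comes to 5.5 kcal/mol. The next single point yields a reaction energy in electronic energy between the separate, relaxed molecules of the two sides at M06-2X/def2-TZVP//B3LYP-D3(BJ)/def2-SVP in the gas phase that comes to 3.8 kcal/mol. The remaining one yields a reaction energy in electronic energy between the separate, relaxed molecules of the two sides at ωB97M-V/def2-TZVP//B3LYP-D3(BJ)/def2-SVP in the gas phase that comes to 4.1 kcal/mol.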